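B: How high is the barrier of this step, and what do its bonds look like at the transition state?

A: Here is the reaction as drawn: `n1c2nc(Cc3ccccc3)[nH]c(N([C:6](=[O:5])[O:9][C:3](C)(C)[CH3:1])Cc3ccccc3)c-2nc1>>C[C:3](=[CH2:1])C.[C:6](N(c1c2-c(ncn2)nc(Cc2ccccc2)[nH]1)Cc1ccccc1)(=[O:9])[OH:5]`.

A: The drawing shows a loss of isobutene from a tert-butyl carbamate.

B: Which bonds have to change?

A: Reading the labels, O5-H1 forms, while C3-O9 and C1-H1 break. H1 sits on C1, a methyl carbon of the tert-butyl group, and O5 is the carbonyl oxygen on C6. C3-C1 turns into a double bond. O9-C6 turns into a double bond and C6-O5 turns into a single bond, so the two oxygens on C6 trade roles.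

B: What else stands on the reacting atoms?

A: C3 carries two further methyl groups. C6 carries a nitrogen, and that nitrogen bears a benzyl group and the fused ring system, which has a second benzyl group on it.

B: Then I have three questions. How long are the two breaking bonds in the reactant? How far apart are C3 and O9 at the saddle? Where does H1 sit between C1 and O5?

A: The reactant gives C3-O9 at 1.48 Å at the path's start and C1-H1 at 1.09 Å in the path's first minimum.

A: The optimised saddle point has lengths of 1.46 Å for O5-H1 and 2.29 Å for C3-O9 and 1.23 Å for C1-H1 at the transition state.

B: And how long is O5-H1 once it has formed?

A: Computed, we get O5-H1 at 0.98 Å at the product end.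

B: Lengths leave the bonding open. What do the bond orders say?

A: Note that GFN2-xTB yielded the bond orders, of Wiberg's kind. For the three drawn bonds, the saddle point shows a C3-O9 bond order of 0.14 in the transition state, a C1-H1 bond order of 0.57 and an O5-H1 bond order of 0.24.

B: And the bonds around C6, and between C3 and C1?

A: Around C6 the same structure shows a C6-O5 bond order of 1.39 and an O9-C6 bond order of 1.41. Between C3 and C1 stands a C3-C1 bond order of 1.36.

B: Back to my opening question, then: how high?

A: Both geometries and energies were produced by OrbMol v2 (a neural network potential). The potential was fitted to ωB97M-V in def2-TZVPD. The electronic energies were corrected by a small network taught on like steps at the potential's target DFT level.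

A: For the energies, counting starts at the starting minimum, with gas-phase electronic energy. The step needs a 35.9 kcal/mol barrier. The barrier is that of one initial conformer.

B: And the products?

A: The step carries an 8.8 kcal/mol reaction energy, from one end of the path to the other, the products staying together as one complex. The electronic energies include no zero-point energy, and a hydrogen moves in this step. A hydrogen bond that is not drawn joins a hydrogen on nitrogen to O9 at all three points.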